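Question: for the ring closure of `C=C(C)C=[N+]=[N-]` with `C=NC`, how far does the computed barrier differ from one level of theory to another?

Start from the structures as drawn, `C=C(C)[CH:9]=[N+:1]=[N-:3].C[N:2]=[CH2:4]>>C=C(C)[CH:9]1[N:1]=[N:3][N:2](C)[CH2:4]1`. In the diazo compound, C9 carries a hydrogen and an isopropenyl group and is double-bonded to N1, which bears the formal positive charge; N3 is the terminal nitrogen with the formal negative charge. In the imine, N2 carries a methyl group and C4 is an unsubstituted methylene end. The product `C=C(C)[CH:9]1[CH2:4][N:2](C)[N:3]=[N:1]1` is a five-membered ring. To reach it, N2-N3 forms and C9-C4 forms. C4-N2 drops to a single bond, and C9-N1 drops to a single bond as well. At the saddle point the reacting atoms form a ring of five atoms. The saddle point and the minima on both sides were optimised at B3LYP-D3(BJ)/def2-SVP; every other level enters as a single point on those geometries.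

Two things are open. What does the change of level do to the height of the barrier? What does the dispersion term contribute to it?

Before any energy, the convention: barriers are counted from the separated molecules; unless something else is named they are given in electronic energy, in the gas phase, at B3LYP-D3(BJ)/def2-SVP.

The shifts come before the heights. For the dispersion term, the calculation finds that at B3LYP-D3(BJ)/def2-SVP, in electronic energy, the D3(BJ) dispersion term lowers the barrier, counted from the separated molecules, by 6.5 kcal/mol. For the remaining level, going from B3LYP-D3(BJ)/def2-SVP to M06-2X/def2-TZVP//B3LYP-D3(BJ)/def2-SVP, in electronic energy in the gas phase, raises the barrier, counted from the separated molecules, by 4.2 kcal/mol.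

Now the heights themselves: with the saddle point and the minima on both sides kept as optimised at B3LYP-D3(BJ)/def2-SVP, the barrier in electronic energy above the separated molecules in the gas phase comes to 15.5 kcal/mol at B3LYP-D3(BJ)/def2-SVP, 22.0 kcal/mol at B3LYP/def2-SVP and 19.7 kcal/mol at M06-2X/def2-TZVP.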